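In `C/[CH:2]=[CH:6]/Br` the two carbons of the double bond carry different groups: C2 bears a methyl group and C6 a bromine atom. In `N#Cc1cccc([C:1](=[O:4])[O:3][OH:5])c1` the terminal peroxide oxygen O5 carries H5 and is joined to O3. O3 sits on the carbonyl carbon C1, which also holds O4 and a benzene ring with a cyano group in the meta position. Drawn as a whole, the step is `C/[CH:2]=[CH:6]/Br.N#Cc1cccc([C:1](=[O:4])[O:3][OH:5])c1>>C[C@@H:2]1[C@@H:6](Br)[O:5]1.N#Cc1cccc([C:1]([OH:4])=[O:3])c1`. As drawn, from left to right, this step is an epoxidation of an alkene by a peracid (the Prilezhaev reaction).

Reading across the arrow, C2-O5 and C6-O5 form, so O5 closes a three-membered ring with C2 and C6, and C2-C6 drops to a single bond. O5-O3 breaks, O5-H5 breaks and H5-O4 forms. On the carbonyl carbon, C1-O4 drops to a single bond and O3-C1 rises to a double bond, leaving a carboxylic acid group. Three bonds form and two break in this one step. The methyl group and the bromine atom stay on their carbons, now as ring substituents, and the cyano group stays on the benzene ring.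

The drawing leaves the energies open. How high is the saddle point above the separated molecules, how much energy lies between the two sides, what does each further level give for these two numbers, and which level stands nearest the true barrier? The saddle point and the minima on both sides were optimised at B3LYP-D3(BJ)/def2-SVP in the gas phase; every other level discussed here is a single point on those geometries. This discussion covers this one saddle point and these levels.

On the energies, what follows is electronic energy at B3LYP-D3(BJ)/def2-SVP in the gas phase, with each barrier counted from the separated molecules, wherever nothing else is named. The calculation gives a 12.2 kcal/mol barrier at B3LYP-D3(BJ)/def2-SVP in the gas phase, in electronic energy, above the separated molecules. For the step as drawn it arrives at a reaction energy of -51.2 kcal/mol at B3LYP-D3(BJ)/def2-SVP in the gas phase, in electronic energy, between the separate, relaxed molecules of the two sides.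

The next question concerns the basis set. What stands at B3LYP-D3(BJ)/6-31G(d), which differs from the geometry's own level in that alone? On those geometries the calculation comes to an 11.0 kcal/mol barrier at B3LYP-D3(BJ)/6-31G(d)//B3LYP-D3(BJ)/def2-SVP in the gas phase, in electronic energy, above the separated molecules. For the step as drawn it yields a reaction energy of -49.8 kcal/mol at B3LYP-D3(BJ)/6-31G(d)//B3LYP-D3(BJ)/def2-SVP in the gas phase, in electronic energy, between the separate, relaxed molecules of the two sides. Set against B3LYP-D3(BJ)/def2-SVP, B3LYP-D3(BJ)/6-31G(d)//B3LYP-D3(BJ)/def2-SVP lowers the barrier, counted from the separated molecules, by 1.2 kcal/mol; both barriers are in electronic energy in the gas phase.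

Now the basis set stays and the method changes, to B3LYP/6-31G(d). On the same geometries the calculation returns a 15.3 kcal/mol barrier at B3LYP/6-31G(d)//B3LYP-D3(BJ)/def2-SVP in the gas phase, in electronic energy, above the separated molecules. Beside it stands a reaction energy of -50.0 kcal/mol at B3LYP/6-31G(d)//B3LYP-D3(BJ)/def2-SVP in the gas phase, in electronic energy, between the separate, relaxed molecules of the two sides. Set against B3LYP-D3(BJ)/def2-SVP, B3LYP/6-31G(d)//B3LYP-D3(BJ)/def2-SVP raises the barrier, counted from the separated molecules, by 3.1 kcal/mol; both barriers are in electronic energy in the gas phase.

What of another functional on that basis set, M06-2X/6-31G(d)? On the same geometries it comes to a 25.9 kcal/mol barrier at M06-2X/6-31G(d)//B3LYP-D3(BJ)/def2-SVP in the gas phase, in electronic energy, above the separated molecules. The step as drawn then shows a reaction energy of -56.5 kcal/mol at M06-2X/6-31G(d)//B3LYP-D3(BJ)/def2-SVP in the gas phase, in electronic energy, between the separate, relaxed molecules of the two sides. Set against B3LYP-D3(BJ)/def2-SVP, M06-2X/6-31G(d)//B3LYP-D3(BJ)/def2-SVP raises the barrier, counted from the separated molecules, by 13.7 kcal/mol; both barriers are in electronic energy in the gas phase.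

One further level remains, PBE0-D3(BJ)/def2-TZVP, with another functional and another basis set. On those geometries it yields a 17.0 kcal/mol barrier at PBE0-D3(BJ)/def2-TZVP//B3LYP-D3(BJ)/def2-SVP in the gas phase, in electronic energy, above the separated molecules. For the step as drawn there is a reaction energy of -53.7 kcal/mol at PBE0-D3(BJ)/def2-TZVP//B3LYP-D3(BJ)/def2-SVP in the gas phase, in electronic energy, between the separate, relaxed molecules of the two sides. Set against B3LYP-D3(BJ)/def2-SVP, PBE0-D3(BJ)/def2-TZVP//B3LYP-D3(BJ)/def2-SVP raises the barrier, counted from the separated molecules, by 4.8 kcal/mol; both barriers are in electronic energy in the gas phase.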